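Groups at the reacting atoms, as drawn in `COc1cccc([C:9]2=[C:1](C#N)[C:7](=[O:8])[C:6](=[O:2])[O:5]2)c1>>COc1cccc([C:9]([C:1](C#N)=[C:7]=[O:8])=[O:5])c1.[C-:6]#[O+:2]`: C9 carries an aryl ring, a phenyl ring with a methoxy group meta to the carbon that holds C9, and C1 carries a cyano group. C7 and C6 are neighbouring carbonyl carbons, with O8 on C7 and O2 on C6, and the ring oxygen O5 links C6 back to C9. The step drawn here, read from left to right, is a loss of carbon monoxide from a furan-2,3-dione to an alpha-oxoketene.

Start with the reactant, `COc1cccc([C:9]2=[C:1](C#N)[C:7](=[O:8])[C:6](=[O:2])[O:5]2)c1`. Its ring has five atoms, C9, C1, C7, C6 and O5, and the one carbon-carbon double bond of that ring is drawn between C9 and C1. C9 has three neighbours: the aryl ring, C1 and O5. C1 has three as well: C9, C7 and the cyano carbon. C6 has O5, O2 and C7, and it bears no substituent beyond its own carbonyl oxygen.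

Two bonds break: O5-C6 and C6-C7. Both of them end at C6, and no bond forms between atoms that were apart in the reactant. With these two gone, C6 leaves with O2 as carbon monoxide, `[C-:6]#[O+:2]`, drawn with a negative carbon and a positive oxygen. C6-O2 is drawn double in the reactant and triple in that small molecule.

What remains of the ring opens to a chain, `COc1cccc([C:9]([C:1](C#N)=[C:7]=[O:8])=[O:5])c1`. O5 stays on C9, and O5-C9 rises to a double bond: C9 is now a ketone carbon holding the aryl ring. C1-C9 drops to a single bond. C7-C1 rises to a double bond, and with O8 still on C7 the chain ends in the ketene unit over C1, C7 and O8. O8 is drawn doubly bonded to C7 on both sides of the arrow. The cyano group stays on C1 throughout, and C1 now stands between the ketone carbon C9 and the ketene carbon C7. The methoxy group takes no part in these bond changes as drawn: one ring carbon stands between its carbon and the carbon that holds C9. One molecule goes in, two come out, and the five-membered ring is gone from both.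

At B3LYP-D3(BJ)/def2-SVP in the gas phase: electronic energies, counted from the minimum at the reactant end of the path; a bond's progress is the share made of its change in Wiberg bond order between the path's two ends. This step's barrier is 33.3 kcal/mol and its reaction energy +24.5 kcal/mol. The saddle point has O5-C6 at 2.19 Å (bond order 0.17) and C6-C7 at 2.21 Å (bond order 0.26). At the saddle point the two breaking bonds have come 77% of their way on the mean; its class, 328 steps computed alike, has a median of 68%, with eight of ten from 66% to 74%: this step lies over the upper end of that span. Cut in two at their median reaction energy, +19.0 kcal/mol, these steps part so: the less uphill half has its saddle points at a median of 67%, the other half at 72%: in this class the bonds have come less far at the saddle points of the less uphill steps; this step is of the more uphill half. Its class beside two others computed alike, in the order of their median reaction energies; each gives that median and the median of how far the bonds have come at the saddle points: 695 steps of the kind a 1,3-dipolar cycloaddition of a sulfine (a thiocarbonyl oxide) to an alkyne: -56.6 kcal/mol, 30%; 64 steps of the kind a 1,3-dipolar cycloaddition of a diazo compound to a thiocarbonyl group: -21.1 kcal/mol, 32%; this step's own class, 328 steps: +19.0 kcal/mol, 68%. In 77 of every 100 steps of this step's class the bond that stands in O5-C6's place is further along at the saddle point than the one in C6-C7's, in 0 the other way round; in 23 the two are level or no call can be made; for this step no call can be made. On a next step of this step's class allow for 6 points to either side of the class's median: eight of ten or more of its steps lie within that; less far the less uphill that next step is. With the geometries unchanged, a better level, ωB97M-V/def2-TZVP, gives this step a reaction energy of +15.8 kcal/mol. At ωB97M-V/def2-TZVP the median reaction energy for this step's class would be about +12 kcal/mol in place of +19.0 kcal/mol. At ωB97M-V/def2-TZVP the median reaction energy for the 1,3-dipolar cycloaddition of a sulfine to an alkyne would be about -49 kcal/mol in place of -56.6 kcal/mol. At ωB97M-V/def2-TZVP the median reaction energy for the 1,3-dipolar cycloaddition of a diazo compound to a thiocarbonyl group would be about -29 kcal/mol in place of -21.1 kcal/mol.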